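Problem. Consider the ring expansion `C=[C:3]=[N:5][CH:2]1N=[C:4]1C>>C=[C:3]1[N:5]=[CH:2]N=[C:4]1C`. How high is the barrier, and is the transition state early or late? For the convention of the answer, the level is B3LYP-D3/TZVP in the gas phase and the energies are given in electronic energy, unless something else is named; a barrier is counted from the reactant as the data set optimised it on its own. The RGD1 data set reports no path followed from this saddle point at a DFT level; it assigned the saddle point to this reaction with a trained classifier; the energies, at B3LYP-D3/TZVP, are the set's own, and the bond orders and charges are ours, at B3LYP-D3(BJ)/def2-SVP on the set's geometries. The data set lists this step in the opposite direction: the side told here as the reactant is the one that it lists as the product, and the barrier told here is counted from the data set's own energies of the saddle point and of that side.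

Solution. What do the drawn structures say? The reactant `C=[C:3]=[N:5][CH:2]1N=[C:4]1C` holds a ring of three atoms: C2, a nitrogen, and C4, which carries a methyl group and is doubly bonded to that nitrogen. C2 also bears N5 outside the ring, and N5 is the nitrogen end of a cumulated chain, doubly bonded to C3, which in turn is doubly bonded to a terminal methylene carbon. The product `C=[C:3]1[N:5]=[CH:2]N=[C:4]1C` is a ring of five atoms in which C3, N5, C2, the second nitrogen and C4 all stand, with the methylene group now outside the ring on C3.

Which bonds have to change? In the product C4 and C2 are not bonded, so C4-C2 breaks. C4 is bonded to C3 instead, so C4-C3 forms. Between them, C3-N5 drops to a single bond and C2-N5 rises to a double bond. The four reacting atoms C4, C2, N5 and C3 make a ring of four atoms at the saddle point, with C4 exchanging one carbon neighbour for another.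

What has to be known next? How far apart the atoms of the two carbon-carbon bonds stand at the saddle point. The calculation gives lengths of 1.94 Å for C4-C2 and 2.54 Å for C4-C3 at the transition state.

A distance alone does not say how much bonding remains, and a scale is needed: bond orders are Wiberg bond orders in the IAO basis and charges are IAO charges, at B3LYP-D3(BJ)/def2-SVP on the data set's geometries. On that scale the saddle point shows a bond order of 0.47 for C4-C2 at the transition state and a bond order of 0.19 for C4-C3. What of the two bonds to nitrogen? The calculation gives a bond order of 1.75 for C3-N5 and a bond order of 1.29 for C2-N5.

How do these values compare with each bond's whole change between reactant and product? On the breaking bond, C4-C2 stands at 53% of its change in bond order. On the forming bond, C4-C3 stands at 18% of its change in bond order. Which of the two has come further, then? At the transition state, C4-C2 is further along than C4-C3.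

Where does that place the saddle point between the two sides? On the average of both, the two forming and breaking bonds have made 35% of their change in bond order on average at the transition state. The calculation's verdict: the transition state is early.

Now the energies. How do the two sides stand against each other? The calculation gives a reaction energy in electronic energy at B3LYP-D3/TZVP in the gas phase (between the molecules of the two sides, each as the data set optimised it on its own) that comes to -48.0 kcal/mol. How high is the climb? The calculation gives a 48.2 kcal/mol barrier in electronic energy at B3LYP-D3/TZVP in the gas phase (above the reactant as the data set optimised it on its own). And the way back? For that direction the calculation gives a 96.2 kcal/mol reverse barrier in electronic energy at B3LYP-D3/TZVP in the gas phase (above the product as the data set optimised it on its own).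

In short: a barrier of 48.2 kcal/mol in electronic energy at B3LYP-D3/TZVP in the gas phase (above the reactant as the data set optimised it on its own); an early transition state.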